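The reactant and its products are drawn in `COC(=O)[C:1]1=[C:6](C(F)(F)F)[C@@H:8]2[C:5](=O)[O:3][C@H:11]1[C:4](F)=[CH:7]2>>O=[C:5]=[O:3].COC(=O)[c:1]1[cH:11][c:4](F)[cH:7][cH:8][c:6]1C(F)(F)F`. C8 and C11 are the two bridgehead carbons, and the bridge between them runs through the carbonyl carbon C5 and the oxygen O3. C8 is bonded to C5 and stands next to C6, which bears the trifluoromethyl group. C11 is bonded to O3 and stands next to C1, which bears the ester group, and to C4, which bears fluorine. The carbocycle of the reactant has six members. Of the drawn bonds, C8-C5 and C11-O3 break; carbon dioxide leaves, and the carbocycle ends as a benzene ring carrying the ester group, the fluorine and the trifluoromethyl group.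

The step drawn here, read from left to right, is a retro-Diels-Alder loss of carbon dioxide from the bicyclic adduct of a 2-pyrone and an alkyne.

How high is the saddle point that joins these structures, and what becomes of that height when the kind of energy changes? What do other levels give on the same geometries, and what does a continuum medium do? A review that quotes the barrier of this step has to say which number it means, for the saddle point stays one and the same while the quoted figure changes.

The level is ωB97M-V/def2-TZVP//B3LYP-D3(BJ)/def2-SVP in the gas phase and the energies are given in electronic energy, unless something else is named; a barrier is counted from the reactant at its lowest located minimum. The step has a barrier in electronic energy above the reactant at its lowest located minimum at ωB97M-V/def2-TZVP//B3LYP-D3(BJ)/def2-SVP in the gas phase that comes to 20.9 kcal/mol. The next kind of energy brings a barrier in electronic energy with zero-point energy above the reactant at its lowest located minimum at ωB97M-V/def2-TZVP//B3LYP-D3(BJ)/def2-SVP in the gas phase that comes to 19.0 kcal/mol. Then comes a barrier in enthalpy above the reactant at its lowest located minimum at ωB97M-V/def2-TZVP//B3LYP-D3(BJ)/def2-SVP in the gas phase that comes to 19.2 kcal/mol. The calculation continues with a barrier in free energy (harmonic, 1 atm) above the reactant at its lowest located minimum at ωB97M-V/def2-TZVP//B3LYP-D3(BJ)/def2-SVP in the gas phase that comes to 19.0 kcal/mol. A further treatment places the entropy of each vibration between that of a harmonic oscillator and that of a free rotor, the softer the vibration the closer to the rotor, while every other vibrational term stays harmonic. This treatment brings a barrier in free energy (low modes after Grimme, 1 atm) above the reactant at its lowest located minimum at ωB97M-V/def2-TZVP//B3LYP-D3(BJ)/def2-SVP in the gas phase that comes to 18.9 kcal/mol. The change of standard state brings a barrier in free energy (harmonic, 1 M) above the reactant at its lowest located minimum at ωB97M-V/def2-TZVP//B3LYP-D3(BJ)/def2-SVP in the gas phase that comes to 19.0 kcal/mol. Both changes at once bring a barrier in free energy (low modes after Grimme, 1 M) above the reactant at its lowest located minimum at ωB97M-V/def2-TZVP//B3LYP-D3(BJ)/def2-SVP in the gas phase that comes to 18.9 kcal/mol. The same moves can be traced on the geometry's own level. Going from electronic energy to free energy (harmonic, 1 atm) at B3LYP-D3(BJ)/def2-SVP in the gas phase lowers the barrier, counted from the reactant at its lowest located minimum, by 1.9 kcal/mol.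

The geometries now stay fixed and the level of the energy changes. On the geometries optimised at B3LYP-D3(BJ)/def2-SVP, the saddle point's and those of the minima on both sides, the barrier in electronic energy above the reactant at its lowest located minimum in the gas phase comes to 16.2 kcal/mol at B3LYP-D3(BJ)/def2-SVP, 20.8 kcal/mol at M06-2X/6-311+G(d,p), 18.5 kcal/mol at PBE0-D3(BJ)/def2-TZVP and 20.9 kcal/mol at ωB97M-V/def2-TZVP. Each of these levels can also be read as a shift. Set against B3LYP-D3(BJ)/def2-SVP, M06-2X/6-311+G(d,p)//B3LYP-D3(BJ)/def2-SVP raises the barrier, counted from the reactant at its lowest located minimum, by 4.6 kcal/mol, both in electronic energy in the gas phase. Likewise, set against B3LYP-D3(BJ)/def2-SVP, PBE0-D3(BJ)/def2-TZVP//B3LYP-D3(BJ)/def2-SVP raises the barrier, counted from the reactant at its lowest located minimum, by 2.3 kcal/mol, both in electronic energy in the gas phase.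

The medium comes last, in four continuum models. Going from the gas phase to a conductor-like polarizable continuum model of acetonitrile at B3LYP-D3(BJ)/def2-SVP, in electronic energy, moves the barrier, counted from the reactant at its lowest located minimum, by 0.1 kcal/mol, which counts as about the same, and going from the gas phase to the SMD (solvation model based on density) continuum model of acetonitrile at B3LYP-D3(BJ)/def2-SVP, in electronic energy, moves the barrier, counted from the reactant at its lowest located minimum, by 0.0 kcal/mol, which counts as about the same. For the other solvent, going from the gas phase to a conductor-like polarizable continuum model of toluene at B3LYP-D3(BJ)/def2-SVP, in electronic energy, moves the barrier, counted from the reactant at its lowest located minimum, by 0.0 kcal/mol, which counts as about the same, and going from the gas phase to the SMD (solvation model based on density) continuum model of toluene at B3LYP-D3(BJ)/def2-SVP, in electronic energy, moves the barrier, counted from the reactant at its lowest located minimum, by 0.0 kcal/mol, which counts as about the same.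

The step ends in a -52.6 kcal/mol reaction energy in electronic energy between the minima at the two ends of the path at ωB97M-V/def2-TZVP//B3LYP-D3(BJ)/def2-SVP in the gas phase. The same path shows a -57.2 kcal/mol reaction energy in electronic energy between the minima at the two ends of the path at B3LYP-D3(BJ)/def2-SVP in the gas phase.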